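`C=C[N:2]=[N+:8]=[N-:4].CC[C:1](C)=[CH2:9]`

A vinyl group sits on N2, the nitrogen at the inner end of the azide chain, and that chain runs on from N2 through N8 to N4, where it ends. On the alkene carbon C1 stand a methyl group and an ethyl group, and its partner C9 is a methylene end bearing two hydrogens. The two reactants are vinyl azide, `C=CN=[N+]=[N-]`, labelled `C=C[N:2]=[N+:8]=[N-:4]`, and the alkene `C=C(C)CC`, labelled `CC[C:1](C)=[CH2:9]`. As drawn, the azide carries a formal positive charge on N8 and a formal negative charge on N4, and the alkene has its double bond at the end of the carbon chain. The whole change is written `C=C[N:2]=[N+:8]=[N-:4].CC[C:1](C)=[CH2:9]>>C=C[N:2]1[N:8]=[N:4][CH2:9][C@:1]1(C)CC`.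

Two new bonds form, N2-C1 and N4-C9, joining the two ends of the azide chain to the two carbons of the alkene. In the same step N2-N8 drops to a single bond, and C1-C9 drops to a single bond. The link between N8 and N4 is drawn double in the reactant and in the product alike, and the formal charges are gone from the product as drawn. The product is the triazoline `C=CN1N=NC[C@]1(C)CC`, labelled `C=C[N:2]1[N:8]=[N:4][CH2:9][C@:1]1(C)CC`. Its ring has five atoms, three nitrogens in a row and two carbons: N2, N8, N4, C9 and C1. The vinyl group stays on N2, now a ring nitrogen, with its own double bond intact. C9 is a ring methylene between N4 and C1. The methyl and ethyl groups stay on C1, which carries four different groups in the product: N2, C9, the methyl group and the ethyl group. The structure is drawn with one of the two configurations at that carbon.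

As drawn, this reaction is a 1,3-dipolar cycloaddition of an azide to an alkene; a card of that class is counted over 47 such reactions that we have computed ourselves, each with a path that joins its two ends; all of them are computed here along the path that bonds the substituted carbon of the alkene to the substituted nitrogen of the azide, and pair an azide with a 1,1-disubstituted alkene. Energies are electronic energies at ωB97M-V/def2-TZVP//B3LYP-D3(BJ)/def2-SVP in the gas phase; a barrier counts from the separated molecules. The card's median barrier is 18.1 kcal/mol, and eight of ten of its barriers lie between 16.1 kcal/mol and 21.1 kcal/mol. How far such an estimate carries, the members show: left out in turn and given the median of the others, they are missed by 2.1 kcal/mol on the mean; for 57% of them the estimate lies within two kcal/mol. Left out in its turn, this reaction is given 18.1 kcal/mol. The barrier from the calculation itself is 20.6 kcal/mol. Among the card's barriers this one lies inside the span that holds eight of ten. At 2.5 kcal/mol too low, the estimate's miss is about as large as the card's mean error of 2.1 kcal/mol. At the saddle point, N2-C1: between 2.15 Å and 2.27 Å in eight of ten of the card's reactions, 2.20 Å by the card's estimate, 2.23 Å in the calculation; N4-C9: between 1.99 Å and 2.12 Å in eight of ten of the card's reactions, 2.06 Å by the card's estimate, 2.10 Å in the calculation. Judged by how far the bond changes have come, the transition state is early.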